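`C[Si](C)(C)C/C=[C:4]1/[CH2:2][C:8](=O)[O:3]1`

In this molecule C8 carries a carbonyl oxygen, C2 is a plain methylene, and C4 carries an exocyclic double bond whose far carbon bears a trimethylsilylmethyl group. O3 joins C4 and C8. The reactant is a four-membered lactone ring. The step as drawn is `C[Si](C)(C)C/C=[C:4]1/[CH2:2][C:8](=O)[O:3]1>>C[Si](C)(C)CC=[C:4]=[O:3].O=[C:8]=[CH2:2]`.

The step drawn here, read from left to right, is a [2+2] cycloreversion of a 4-alkylidene beta-lactone to two ketenes.

C2-C4 and C8-O3 break. C2-C8 and O3-C4 each rise to a double bond. That leaves C4 and O3 in `C[Si](C)(C)CC=C=O`, and C2 and C8 in `C=C=O`.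

From the structures alone, the forecaster reasoned that the ring was the cross dimer of two ketenes, and that the step would undo that dimerization. It reasoned that two ring bonds would be traded for two new pi bonds in high-energy ketenes. The forecaster reasoned that ketene dimerization ran downhill, so the reverse should be clearly uphill. The forecaster reasoned that hot conditions would be needed for such a cycloreversion.

What follows is electronic energy at ωB97M-V/def2-TZVP on geometries from B3LYP-D3(BJ)/def2-SVP in the gas phase wherever nothing else is named, with each barrier counted from the reactant at its lowest located minimum.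

The calculation gives a barrier of 51.4 kcal/mol in electronic energy above the reactant at its lowest located minimum at ωB97M-V/def2-TZVP//B3LYP-D3(BJ)/def2-SVP in the gas phase.

On the height of the saddle point, the blind forecast of 47.0 kcal/mol for the barrier in electronic energy above the reactant at its lowest located minimum at ωB97M-V/def2-TZVP//B3LYP-D3(BJ)/def2-SVP in the gas phase lies 4.4 kcal/mol under the calculated value.

Counting zero-point energy brings a barrier of 48.7 kcal/mol in electronic energy with zero-point energy above the reactant at its lowest located minimum at ωB97M-V/def2-TZVP//B3LYP-D3(BJ)/def2-SVP in the gas phase.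

Enthalpy comes next, with a barrier of 49.0 kcal/mol in enthalpy above the reactant at its lowest located minimum at ωB97M-V/def2-TZVP//B3LYP-D3(BJ)/def2-SVP in the gas phase.

The plain free energy stands at a barrier of 48.6 kcal/mol in free energy (harmonic, 1 atm) above the reactant at its lowest located minimum at ωB97M-V/def2-TZVP//B3LYP-D3(BJ)/def2-SVP in the gas phase.

Reworking the low modes leaves a barrier of 48.6 kcal/mol in free energy (low modes after Grimme, 1 atm) above the reactant at its lowest located minimum at ωB97M-V/def2-TZVP//B3LYP-D3(BJ)/def2-SVP in the gas phase.

The standard state of a free energy says what pressure or concentration every species is taken to stand at, and for a dissolved species that is a fixed concentration, counted per litre.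

On the molar footing the step shows a barrier of 48.6 kcal/mol in free energy (harmonic, 1 M) above the reactant at its lowest located minimum at ωB97M-V/def2-TZVP//B3LYP-D3(BJ)/def2-SVP in the gas phase.

Its low-mode counterpart is a barrier of 48.6 kcal/mol in free energy (low modes after Grimme, 1 M) above the reactant at its lowest located minimum at ωB97M-V/def2-TZVP//B3LYP-D3(BJ)/def2-SVP in the gas phase.

Now the methods, on unchanged structures: keeping the structures of the saddle point and of the minima on both sides as B3LYP-D3(BJ)/def2-SVP gave them, the barrier in electronic energy above the reactant at its lowest located minimum in the gas phase is 48.8 kcal/mol at B3LYP-D3(BJ)/def2-SVP, 49.3 kcal/mol at B3LYP-D3(BJ)/6-31G(d), 51.7 kcal/mol at ωB97X-D/def2-TZVP and 51.4 kcal/mol at ωB97M-V/def2-TZVP.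

Swapping only the basis set, in electronic energy in the gas phase, the change from B3LYP-D3(BJ)/def2-SVP to B3LYP-D3(BJ)/6-31G(d)//B3LYP-D3(BJ)/def2-SVP moves the barrier, counted from the reactant at its lowest located minimum, by 0.5 kcal/mol, which counts as about the same.

Swapping functional and basis set, in electronic energy in the gas phase, the change from B3LYP-D3(BJ)/def2-SVP to ωB97X-D/def2-TZVP//B3LYP-D3(BJ)/def2-SVP raises the barrier, counted from the reactant at its lowest located minimum, by 2.9 kcal/mol.

That leaves where the step leads.

The path has a reaction energy in electronic energy between the minima at the two ends of the path at ωB97M-V/def2-TZVP//B3LYP-D3(BJ)/def2-SVP in the gas phase that comes to 27.7 kcal/mol.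

The geometry's own method gives a reaction energy in electronic energy between the minima at the two ends of the path at B3LYP-D3(BJ)/def2-SVP in the gas phase that comes to 25.7 kcal/mol.

The two separated sides have a reaction energy in electronic energy between the separate, relaxed molecules of the two sides at ωB97M-V/def2-TZVP//B3LYP-D3(BJ)/def2-SVP in the gas phase that comes to 30.7 kcal/mol.

The blind forecast of 25.0 kcal/mol for the reaction energy in electronic energy between the separate, relaxed molecules of the two sides at ωB97M-V/def2-TZVP//B3LYP-D3(BJ)/def2-SVP in the gas phase lies 5.7 kcal/mol under the calculated value.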